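`C[Si](C)(C)C[C:9]#[CH:7].C[S:4][OH:3]`

Good morning, everyone. Look at the two partners and read off what sits where. On one side you have an alkyne that ends in C7, a terminal carbon carrying one hydrogen of its own. Its neighbour C9 carries no hydrogen; it bears a methylene group, and that methylene group bears a trimethylsilyl group. The other partner is small: S4 holds a methyl group and O3, and O3 holds H3. Here is the whole change as drawn: `C[Si](C)(C)C[C:9]#[CH:7].C[S:4][OH:3]>>C[Si](C)(C)C[C:9](=[CH2:7])[S@@:4](C)=[O:3]`. The step drawn here, read from left to right, is a syn addition of a sulfenic acid to an alkyne over five centres, giving the vinyl sulfoxide.

Now go through the drawing atom by atom, as you would at the board. H3 starts on O3 and ends on C7, so O3-H3 breaks and C7-H3 forms. S4 ends on C9, so C9-S4 forms. That makes two bonds that form and one that breaks. C7-C9 is drawn triple on the left and double on the right, and O3-S4 goes from single to double. On the right, C9 carries S4, and C7 carries the former H3 beside its own hydrogen.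

Three things stay open for you: where the transition state lies, how high it stands, and how the changing bonds move relative to one another. Two conventions apply from here on. The level is B3LYP-D3(BJ)/def2-SVP in the gas phase, the energies are given in electronic energy and a barrier is counted from the complex of the two partners, unless something else is named. Also, the bond orders are of Wiberg's kind, in the IAO basis.

Keep your eye on H3 and S4. 25% of the way along the stretch of the path in which the bonds change, the electronic energy at B3LYP-D3(BJ)/def2-SVP in the gas phase lies 14.0 kcal/mol above the complex of the two partners; C7-H3 measures 1.71 Å (bond order 0.14), C9-S4 measures 2.57 Å (0.16), O3-H3 measures 1.01 Å (0.72).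

Where does the transition state lie on this stretch? The transition state comes at 47% of the stretch of the path in which the bonds change.

How high is that saddle point? The climb comes out as a barrier of 18.6 kcal/mol above the complex of the two partners, in electronic energy at B3LYP-D3(BJ)/def2-SVP in the gas phase. Beside that number stands a barrier of 21.0 kcal/mol above the complex of the two partners, in electronic energy at ωB97M-V/def2-TZVP//B3LYP-D3(BJ)/def2-SVP in the gas phase. The path runs in one stage.

Do O3-H3 and C7-H3 change in step, or one after the other? Along the path O3-H3 and C7-H3 change together.

How far have the three bonds moved at the transition state? The three forming and breaking bonds have made 41% of their change in bond order at the transition state, on average: by that measure (under 40% early, over 60% late) it is central; where it lies on the way, in per cent of the stretch, is another measure.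

And where does C9-S4 reach the middle of its change? C9-S4 reaches half of its change at 50% of the stretch of the path in which the bonds change.

Now return to H3 and S4. 74% of the way along the stretch of the path in which the bonds change, the electronic energy at B3LYP-D3(BJ)/def2-SVP in the gas phase lies 3.9 kcal/mol above the complex of the two partners; C7-H3 measures 1.12 Å (bond order 0.82), C9-S4 measures 2.23 Å (0.64), O3-H3 measures 1.71 Å (0.11).

From the point at 74% of that stretch the energy has 18.6 kcal/mol yet to fall to the minimum at the product end of the path. For the whole step you get a reaction energy that comes to -14.7 kcal/mol between the minima at the two ends of the path, in electronic energy at B3LYP-D3(BJ)/def2-SVP in the gas phase. A basis as small as def2-SVP describes oxidised sulfur poorly. B3LYP-D3(BJ)/def2-SVP puts this step's reaction energy too high: on the same geometries ωB97M-V/def2-TZVP gives -22.6 kcal/mol.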